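`CN(C)C(=O)[C:5]1([N+:2](=[O:6])[O-:8])CCC[CH2:1]1`

When this ring compound sheds its nitro group and a ring hydrogen, does C5-N2 or H1-C1 give way further by the transition state?

That is a good question to take from the drawing, so let us begin there. The step reads `CN(C)C(=O)[C:5]1([N+:2](=[O:6])[O-:8])CCC[CH2:1]1>>CN(C)C(=O)[C:5]1=[CH:1]CCC1.[N:2](=[O:6])[OH:8]`. The step drawn here, read from left to right, is a five-centre loss of nitrous acid from a nitroalkane.

The ring holds five carbon atoms. C5 carries two groups: the nitro group, through N2, and the dimethylamide group, through its carbonyl carbon. C1 is the ring neighbour of C5, and it carries H1. As drawn, N2 bears a formal positive charge and O8 a formal negative one, while O6 is the doubly bonded oxygen. Now list the changes. H1-O8 forms, H1-C1 breaks and C5-N2 breaks. C1-C5 rises to a double bond in the product.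

Do these bonds move in one stage, or does an intermediate lie between? Along the path the bonds change in one stage.

What does the geometry look like along the way? The ends of the path give us a yardstick, with H1-C1 measuring 1.10 Å at the reactant end of the path and C5-N2 measuring 1.54 Å, and H1-O8 measuring 1.01 Å at the product end of the path. The optimised saddle point has H1-O8 at 1.30 Å and H1-C1 at 1.33 Å and C5-N2 at 2.36 Å at the transition state.

To compare the bonds directly, we need one more convention: the charges are IAO charges and the bond orders are of Wiberg's kind, in the IAO basis, at B3LYP-D3(BJ)/def2-SVP. How far has each bond come? C5-N2 stands at 80% of its change in bond order at the transition state. H1-C1 stands at 54% of its change in bond order, and H1-O8 stands at 55% of its change in bond order. For the pair you asked about, at the transition state, H1-C1 is less advanced than C5-N2. The bond orders themselves tell the same part of the story: the bond order of C5-N2 at the transition state, 0.17, is smaller than that of H1-C1, 0.44.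

And the other bonds around the reacting atoms? The saddle point has a C1-C5 bond order of 1.39 at the transition state, an N2-O8 bond order of 1.35 and an N2-O6 bond order of 1.67.

Which atoms change their charge as H1 crosses over? The calculation places 0.14 e on H1 at the reactant end of the path and 0.28 e on H1 at the transition state. Next come 0.55 e on N2 at the reactant end of the path and 0.26 e on N2 at the transition state.

Where does this point lie between reactant and product? On average the three forming and breaking bonds stand at 63% of their change in bond order, with a synchronicity of 0.86 at the transition state. The transition state is late.

How high is the climb, and where does the step end? Unless something else is named, barriers are counted from the minimum at the reactant end of the path and given in electronic energy with zero-point energy, in the gas phase, at ωB97M-V/def2-TZVP//B3LYP-D3(BJ)/def2-SVP. The step faces a barrier that comes to 40.7 kcal/mol above the minimum at the reactant end of the path, in electronic energy with zero-point energy at ωB97M-V/def2-TZVP//B3LYP-D3(BJ)/def2-SVP in the gas phase. It closes with a 2.6 kcal/mol reaction energy between the minima at the two ends of the path, in electronic energy with zero-point energy at ωB97M-V/def2-TZVP//B3LYP-D3(BJ)/def2-SVP in the gas phase.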